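Question: which bonds change in the step `N#Cc1cccc([C@@:9]23[CH:1]=[CH:7][C@@H:3]([CH:8]=[CH:5]2)[CH2:4][CH2:6]3)c1>>N#Cc1cccc(-[c:9]2[cH:1][cH:7][cH:3][cH:8][cH:5]2)c1.[CH2:4]=[CH2:6]`, and what margin belongs on the barrier of a further step of its class?

As drawn, from left to right, this step is a retro-Diels-Alder loss of an alkene from a bicyclooctadiene to an arene.

Two bonds have to be broken, C9-C6 and C3-C4, and what has to be made lies between atoms already joined: C4-C6 rises to a double bond, while C9-C1, C9-C5, C7-C3 and C3-C8 gain double-bond character. The reactant `N#Cc1cccc([C@:9]23[CH:5]=[CH:8][C@H:3]([CH:7]=[CH:1]2)[CH2:4][CH2:6]3)c1` has two bridgehead carbons, C9 and C3, linked by three two-carbon bridges: the alkene bridges C1-C7 and C8-C5, and the saturated bridge of the methylene carbons C4 and C6. C9 carries a phenyl ring with a cyano group in the meta position to the bridgehead bond, and C3 carries one hydrogen. C9-C6 therefore ends at the carbon with the aryl group, and C3-C4 ends at the carbon with the hydrogen. The six-membered ring through C9, C1, C7, C3, C8 and C5 is a cyclohexadiene in the reactant and a benzene ring in the product `N#Cc1cccc(-[c:9]2[cH:1][cH:7][cH:3][cH:8][cH:5]2)c1`, a biphenyl with the cyano group on its other ring. C1-C7 and C8-C5, drawn double in the reactant, end as bonds of that benzene ring. C4 and C6 leave as ethene, `C=C`.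

Nothing was optimised in a solvent model: the gas-phase geometries are kept, and the energy in such a model is computed on them as they are; the level is B3LYP-D3(BJ)/def2-SVP throughout, and the kind of energy is electronic; a barrier is counted from the reactant at its lowest located minimum. In the gas phase this step's barrier is 26.7 kcal/mol; in a conductor-like polarizable continuum model of acetonitrile it is 25.9 kcal/mol; the shift with the change of medium is -0.8 kcal/mol. Taking the 158 counted steps of the class together, eight of ten shifts lie from -1.2 kcal/mol to -0.1 kcal/mol, around a median of -0.7 kcal/mol; this step is one of the counted; it lies within that span. Where a further step of this class comes in, the barrier in the conductor-like model of acetonitrile is estimated as the one in the gas phase less 0.7 kcal/mol; the margin that goes with the estimate is 0.6 kcal/mol (so far does the span reach from its median); no error of a continuum model is in that margin, only the spread of the shift; more than half of the median shift is margin here (0.6 kcal/mol of 0.7 kcal/mol): the direction carries to a further step, the size much less so. This step's barrier by the rule is 26.7 kcal/mol less 0.7 kcal/mol, which is 26.0 kcal/mol, beside 25.9 kcal/mol computed in the conductor-like model of acetonitrile, so that 0.1 kcal/mol lies between the two, inside the margin; with nothing taken off the gap would be 0.8 kcal/mol. B3LYP-D3(BJ)/def2-SVP puts this step's gas-phase barrier too low: on the same geometries ωB97M-V/def2-TZVP gives 34.1 kcal/mol.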